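The question: for `CC[C:8]#[N+:1][CH2-:2].C=CC[CH:7]=[CH2:3]>>C=CC[C@@H:7]1[C:8](CC)=[N:1][CH2:2][CH2:3]1`, how high is the barrier, how long are the two forming bonds at the transition state, and what does that transition state look like?

The forecaster pictured a single transition state in which C2 bonds to C3 and C8 bonds to C7. As drawn, from left to right, this step is a 1,3-dipolar cycloaddition of a nitrile ylide to an alkene. Partner A is `[CH2-:2][N+:1]#[C:8]CC`, which bears N1, C2 and C8, and partner B is `C=CC[CH:7]=[CH2:3]`, which bears C3 and C7. In partner A, N1 stands between C2 and C8, C2 is the formal carbanion end, and C8 carries an ethyl group. In partner B, C3 is the terminal carbon of a double bond, and C7 carries an allyl chain whose own double bond takes no part in the drawn change. Two bonds form, C8-C7 and C2-C3. The drawn product holds a five-membered ring. That ring takes N1, C2 and C8 from partner A and C3 and C7 from partner B.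

The forecaster judged that the highest occupied orbital of partner A sat mainly on C2, which is probably mistaken, as in such a nitrile ylide that orbital is usually at least as large on the nitrile carbon, C8. It reasoned that partner B offered nothing electronically remarkable. It argued that the attack of C2 on the terminal carbon C3 would be the main event. The forecaster expected C2-C3 to be well advanced at the transition state. The forecaster expected C8-C7 to stay longer because the ethyl group on C8 and the chain on C7 would resist that bond. The forecaster thought those two groups would raise the barrier slightly above that of a bare parent system. It reasoned that counting from a weakly bound complex would add to the bare barrier. The forecaster reasoned that the step would be strongly exothermic, with two sigma bonds gained for two pi bonds. It concluded that the transition state should be early.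

Now the calculation, beginning with the energy. Unless something else is named, an energy here is an electronic energy at ωB97M-V/def2-TZVP on geometries from B3LYP-D3(BJ)/def2-SVP in the gas phase and a barrier is counted from the complex of the two partners. The step has to pass a barrier that comes to 9.4 kcal/mol above the complex of the two partners, in electronic energy at ωB97M-V/def2-TZVP//B3LYP-D3(BJ)/def2-SVP in the gas phase. The blind forecast of 11.0 kcal/mol for the barrier in electronic energy above the complex of the two partners at ωB97M-V/def2-TZVP//B3LYP-D3(BJ)/def2-SVP in the gas phase lies 1.6 kcal/mol over the calculated value and counts as a hit. The whole step carries a reaction energy that comes to -74.8 kcal/mol between the minima at the two ends of the path, in electronic energy at ωB97M-V/def2-TZVP//B3LYP-D3(BJ)/def2-SVP in the gas phase.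

What do the partners spend on reaching the saddle point? On distortion, the electronic distortion energy of partner A at B3LYP-D3(BJ)/def2-SVP in the gas phase, 10.5 kcal/mol, is larger than that of partner B, 3.8 kcal/mol. The two partners also interact there, with an electronic interaction energy of -11.9 kcal/mol between the two distorted partners at the transition state at B3LYP-D3(BJ)/def2-SVP in the gas phase. On the frontier orbitals, the gap from the HOMO of partner B to the LUMO of partner A at B3LYP-D3(BJ)/def2-SVP, 6.9 eV, is larger than the gap from the HOMO of partner A to the LUMO of partner B at B3LYP-D3(BJ)/def2-SVP, 5.5 eV.

The two forming bonds come next. The optimised saddle point has a C8-C7 distance of 2.44 Å at the transition state. The forecast of 2.50 Å for C8-C7 is 0.06 Å longer than the calculated value and counts as a hit. Its second forming bond appears as a C2-C3 distance of 2.49 Å. The forecast of 2.22 Å for C2-C3 is 0.27 Å shorter than the calculated value. The finished ring has a C8-C7 distance of 1.53 Å at the product end of the path and a C2-C3 distance of 1.55 Å.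

How far have the bonds come at the saddle point? Here, by bond order is meant the Wiberg bond order in the IAO basis, by charge the IAO charge, at B3LYP-D3(BJ)/def2-SVP. The structure shows C8-C7 with a bond order of 0.23 at the transition state and C2-C3 with a bond order of 0.24. Among the bonds already present in the partners, it shows C7-C3 with a bond order of 1.70 and C2-N1 with a bond order of 1.45. On the flow of charge, partner A has given up 0.10 e of charge at the transition state, and partner B has taken up 0.10 e of charge at the transition state. Along the path the bonds change in one stage. C2-C3 and C8-C7 are about equally far along at the transition state. On average the two forming bonds stand at 24% of their change in bond order at the transition state. The blind forecast that the transition state would be early holds: the saddle point is early.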